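`[CoH:5]<-1(<-[C-]#[O+])(<-[P:2](C)(C)c2ccccc2)(<-[C-]#[O+])<-[CH2:1]=[CH:4]1Cc1cc(c2OCN(Cc3ccco3)Cc2c1)OC`

The benzoxazine ring, with its furylmethyl group on nitrogen and its methoxy group on the benzene ring, comes through this step untouched, and so does the methylene that links it to C4. All the action sits at the cobalt end of the molecule. Here is the step: `[CoH:5]<-1(<-[C-]#[O+])(<-[P:2](C)(C)c2ccccc2)(<-[C-]#[O+])<-[CH2:1]=[CH:4]1Cc1cc(c2OCN(Cc3ccco3)Cc2c1)OC>>[Co:5]([C@@H:4](Cc1cc2c(c(c1)OC)OCN(Cc1ccco1)C2)[CH3:1])(<-[C-]#[O+])(<-[C-]#[O+])<-[P:2](C)(C)c1ccccc1`

An arrow marks a ligand atom that lends electrons to the metal, and arrows from neighbouring carbons stand together for one side-on hold. At the start Co5 holds dimethylphenylphosphine and two carbon monoxide ligands. Beside them sit H5 and the terminal alkene C1-C4, whose inner carbon C4 carries the methylene link. The drawing shows an insertion of an alkene into a cobalt-hydrogen bond that gives the branched alkyl. C1-H5 forms, and Co5-H5 and Co5-C1 pass into an agostic contact. After the step, C4 is bonded to Co5 and C1 has become a methyl group. The drawing leaves it out, but at the end H5 and C1 are still held by Co5, an agostic contact. The alkene starts lined up with the bond from Co5 to H5. On Co5, P2 starts opposite H5, and at the end it stands beside H5. A neural network potential named OrbMol v2 produced both geometries and energies; OrbMol v2 was fitted to ωB97M-V/def2-TZVPD, and a small network trained at this level on like steps corrected energies and geometries alike. The complex was treated as a singlet throughout.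

The forecaster was given the structures, the type of step, the method and a remark on the start, and no number. The forecaster reasoned that the metal began saturated with its alkene already in place, so little reorganisation was needed. It judged that a small, mobile hydrogen and a fairly weak cobalt-hydrogen bond beside carbonyls pointed to a low barrier. It reasoned that the electron-rich phosphine would steady the starting complex a little through back-donation into the alkene and also loosen Co5-H5, and it took these two pulls as roughly cancelling. It expected cobalt on the substituted carbon C4 to bring the benzylic substituent near the phosphine and carbonyls, adding some strain and lifting the barrier a little above that of a simple ethylene case. The forecaster reasoned that an agostic contact from the new methyl group or the neighbouring methylene would win back much of the lost bonding, and it judged the step mildly downhill, with the branched crowding limiting the gain. It expected an early, hydride-like saddle point, with Co5-H5 only a little stretched and C1-H5 still long.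

The zero is the first minimum, with gas-phase electronic energy. The calculation returns a climb of 2.3 kcal/mol to the saddle point. The path was traced from one starting conformer. The guess for the barrier, 9.0 kcal/mol, lay 6.7 kcal/mol too high. The end lies 6.5 kcal/mol below the start, and the guess for end minus start, -4.0 kcal/mol, turned out 2.5 kcal/mol too high. In one direction, forward or back, the barrier is near the method's error. Zero-point energy is not part of the electronic energies, and a hydrogen moves in this step.

How far has the hydrogen travelled at the saddle point? C1-H5 moves from 1.64 Å at the saddle point to 1.16 Å after the step, and for C1-H5 at the transition state the forecast came to 1.70 Å, 0.06 Å too long. Co5-H5 reads 1.49 Å at the saddle, against 1.47 Å before the step and 1.74 Å after the step, and the forecast of 1.54 Å for Co5-H5 in the transition state proved 0.05 Å too long. Now for the carbons. Co5-C1 runs from 2.20 Å through 2.13 Å at the transition state to 2.19 Å. C4-C1 moves from 1.36 Å through 1.40 Å in the transition structure to 1.50 Å, and Co5-C4 moves from 2.09 Å in the transition structure to 1.95 Å after the step. Two angles finish the picture of the moving hydrogen. The angle C4-Co5-H5 is 89° in the transition structure, and at the saddle point the angle Co5-H5-C1 comes to 86°. Last notes for your file. Forms with the ligands rearranged were not computed, and no other reactive group of the molecule was tested.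

The drawing fixed which carbon ends on cobalt, and the calculation did not choose it.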